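`CCC/[CH:6]=[CH:4]/[C:7](C)(C)[S:1][C:3]#[N:9]`

Let us start with what sits on the board. S1 is bonded to C7, and C7 also carries two methyl groups. Next to C7 stands C4, joined by a double bond to C6, and C6 bears a propyl chain. On the other side of S1 we have the cyano group, with C3 bonded to S1 and N9 at its outer end.

We write the whole step as `CCC/[CH:6]=[CH:4]/[C:7](C)(C)[S:1][C:3]#[N:9]>>CCC[C@H:6]([CH:4]=[C:7](C)C)[N:9]=[C:3]=[S:1]`.

The step drawn here, read from left to right, is a [3,3]-sigmatropic rearrangement of an allylic cyanate or thiocyanate to an isocyanate or isothiocyanate.

Reading the two sides, we see that N9-C6 forms and S1-C7 breaks, while C4-C6 drops to a single bond, C3-N9 drops from a triple to a double bond, and C4-C7 and S1-C3 each rise to a double bond.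

What might one make of this from the structures alone? The forecaster reasoned that a ring of six atoms would close at one saddle point, with no intermediate on the way. The two methyl groups on C7 should stabilise cationic character there as S1-C7 stretches. The thiocyanate group should leave as a soft fragment with its charge spread over S1, C3 and N9. The secondary carbon C6 should be less eager to accept the new bond, so S1-C7 should stretch well before N9 gets close to C6. The forecaster judged that a new bond still long and an old bond still partly there would put the saddle roughly midway. It thought that the tertiary C7 would weaken S1-C7 and bring the barrier down.

Now we walk the path from the reactant end. Unless the sentence names something else, read every energy as electronic energy at B3LYP-D3(BJ)/def2-SVP in the gas phase and every barrier as measured from the minimum at the reactant end of the path. By bond order is meant the Wiberg bond order in the IAO basis.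

We keep our eyes on N9 and C7, and once 2% of the stretch of the path in which the bonds change lies behind, the electronic energy at B3LYP-D3(BJ)/def2-SVP in the gas phase has come to 4.1 kcal/mol above the minimum at the reactant end of the path; N9-C6 measures 2.87 Å (bond order 0.02), S1-C7 measures 2.05 Å (0.76).

We look again at N9 and S1, and once 50% of that stretch lies behind, the energy has come to 13.2 kcal/mol; N9-C6 measures 2.34 Å (bond order 0.18), S1-C7 measures 2.71 Å (0.27).

The path goes on beyond the point at 50% of that stretch: the energy there is still 23.6 kcal/mol above the minimum at the product end of the path. The calculation gives a reaction energy of -10.4 kcal/mol between the minima at the two ends of the path, in electronic energy at B3LYP-D3(BJ)/def2-SVP in the gas phase.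

Where does the transition state lie? The transition state comes at 58% of the stretch of the path in which the bonds change. The blind forecast that the transition state would be central holds: the two forming and breaking bonds have made 51% of their change in bond order at the transition state, on average: by that measure (under 40% early, over 60% late) it is central; where it lies on the way, in per cent of the stretch, is another measure.

How high is the climb to that saddle? We write down a barrier that comes to 22.6 kcal/mol above the minimum at the reactant end of the path, in electronic energy at ωB97M-V/def2-TZVP//B3LYP-D3(BJ)/def2-SVP in the gas phase. Beside it stands a barrier that comes to 13.5 kcal/mol above the minimum at the reactant end of the path, in electronic energy at B3LYP-D3(BJ)/def2-SVP in the gas phase. The blind forecast of 25.0 kcal/mol for the barrier in electronic energy above the minimum at the reactant end of the path at B3LYP-D3(BJ)/def2-SVP in the gas phase came out 11.5 kcal/mol too high.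

Do N9-C6 and S1-C7 change as one, or one and then the other? S1-C7 has made half of its change by 34% of the stretch of the path in which the bonds change. On the new bond, N9-C6 has made half of its change by 73% of that stretch. Turning to the sequence, the blind forecast that S1-C7 would change before N9-C6 along the path holds: along the path N9-C6 lags behind S1-C7.

The forecast that the path would run in one stage holds: the path runs in one stage. B3LYP-D3(BJ)/def2-SVP puts this step's reaction energy too low: on the same geometries ωB97M-V/def2-TZVP gives -2.7 kcal/mol.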